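`Fc1ccc([N:8]=[N+:7]=[N-:6])cc1.[CH:5]#[CH:9]`

Two bonds have to be made, N8-C5 and N6-C9, and no bond breaks as drawn. The reaction is `Fc1ccc([N:8]=[N+:7]=[N-:6])cc1.[CH:5]#[CH:9]>>Fc1ccc(-[n:8]2[n:7][n:6][cH:9][cH:5]2)cc1`.

As drawn, from left to right, this step is a 1,3-dipolar cycloaddition of an azide to an alkyne.

On the left stands a benzene ring with fluorine on one carbon and the azide on the opposite carbon. N8 is the azide nitrogen bonded to that ring. N7 is the middle nitrogen, with the formal positive charge, and N6 is the terminal nitrogen, with the formal negative charge. The partner is acetylene: C5 and C9 are joined by a triple bond, and each carries one hydrogen.

The two ends of the nitrogen chain are N8 and N6, so each end can take up one carbon: N8 bonds to C5, and N6 bonds to C9. The product holds a five-membered ring of three nitrogens and two carbons, with the fluorinated benzene ring attached to one of the nitrogens. C5-C9 is the triple bond on the left and a ring bond on the right. N7-N6 is a bond of the azide chain on the left and a ring bond on the right. Each of the two carbons still carries its hydrogen on the right, and the formal charges of the azide are gone there. That much can be read off the drawing alone, and the path has to supply the rest.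

For the numbers along that path, unless something else is named, barriers are counted from the complex of the two partners and given in electronic energy, in the gas phase, at B3LYP-D3(BJ)/def2-SVP. The bond orders are of Wiberg's kind, in the IAO basis and the charges are IAO charges.

The atoms to watch are the pair N8 and C5 and the pair N6 and C9. At 2% of the stretch of the path in which the bonds change, the electronic energy at B3LYP-D3(BJ)/def2-SVP in the gas phase is 10.9 kcal/mol above the complex of the two partners, with N8-C5 at 2.47 Å (bond order 0.07), N6-C9 at 2.51 Å (0.07).

Where does the transition state lie? The transition state lies at 31% of the stretch of the path in which the bonds change.

How high does it stand? The calculation gives a 17.7 kcal/mol barrier in electronic energy above the complex of the two partners at B3LYP-D3(BJ)/def2-SVP in the gas phase, and next to it stands a 22.5 kcal/mol barrier in electronic energy above the complex of the two partners at ωB97M-V/def2-TZVP//B3LYP-D3(BJ)/def2-SVP in the gas phase.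

How far have the two forming bonds come at that saddle point? At the transition state the two forming bonds stand, on average, at 23% of their change in bond order; under 40% counts as early and over 60% as late, so it is early; the per cent of the stretch measures something else, the place on the way.

Where do N8-C5 and N6-C9 stand past the transition state? At 50% of the stretch of the path in which the bonds change, the electronic energy at B3LYP-D3(BJ)/def2-SVP in the gas phase is 11.1 kcal/mol above the complex of the two partners, with N8-C5 at 2.02 Å (bond order 0.53), N6-C9 at 1.90 Å (0.63). The path goes on beyond the point at 50% of that stretch: the energy there is still 79.9 kcal/mol above the minimum at the product end of the path. The computed step has a -68.8 kcal/mol reaction energy in electronic energy between the minima at the two ends of the path at B3LYP-D3(BJ)/def2-SVP in the gas phase.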